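At the top of the path from open chain to ring, how much of the new carbon-carbon bond exists? The step is drawn as `CC(C)(C)[C:2](/[CH:7]=[CH:1]\[CH:11]=[CH:3]/[CH:5]=[CH2:9])=[CH2:6]>>CC(C)(C)/[C:2]1=[CH:7]/[CH:1]=[CH:11]\[CH:3]=[CH:5]/[CH2:9][CH2:6]1`. On the left, an unbranched chain of eight carbons runs from the methylene end C6 through C2, C7, C1, C11, C3 and C5 to the methylene end C9, with double and single bonds alternating along it. The tert-butyl group stands on C2, the atom joined to C6. The product carries an eight-membered ring, and the tert-butyl group stays on the same carbon. C9-C6 forms, and no bond breaks. C2-C6, C1-C7, C3-C11 and C5-C9 drop to single bonds, while C2-C7, C1-C11 and C3-C5 rise to double bonds.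

Throughout, the charges are IAO charges and the bond orders are of Wiberg's kind, in the IAO basis, at B3LYP-D3(BJ)/def2-SVP. Three matters stay open in the drawing. How wide is the gap between C9 and C6 at the transition state, and what share of the new bond has appeared there? Do the chain bonds still alternate at that point, or have they evened out? And do the two methylene ends differ in charge, given that only C6 has the substituted carbon as its neighbour?

The optimised saddle point has a C9-C6 distance of 2.33 Å at the transition state, against a C9-C6 distance of 1.53 Å at the product end of the path. The new bond shows a bond order of 0.29 for C9-C6 at the transition state, and C9-C6 has made 25% of its change in bond order. At the C6 end of the chain, the same structure has a bond order of 1.54 for C2-C6 and a bond order of 1.29 for C7-C2. Next along the chain stand a bond order of 1.53 for C1-C7 and a bond order of 1.33 for C11-C1. Towards C9 come a bond order of 1.51 for C3-C11, a bond order of 1.33 for C5-C3 and a bond order of 1.56 for C9-C5. For the charges at the closing ends, the calculation places -0.26 e on C9 at the reactant end of the path and -0.25 e on C9 at the transition state. Beside these stand -0.27 e on C6 at the reactant end of the path and -0.26 e on C6 at the transition state. This is an early transition state.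

What remains open is the energy of the step.

The step drawn here, read from left to right, is an 8 pi electrocyclic ring closure of an octatetraene. The overall barrier would be counted from the lowest conformer of the tetraene; the reactant end of the computed path is a coiled form of the chain that lies above that conformer, so the small height over that end is not the overall barrier of the reaction.

For the energies, unless something else is named, barriers are counted from the minimum at the reactant end of the path and given in electronic energy, in the gas phase, at ωB97M-V/def2-TZVP//B3LYP-D3(BJ)/def2-SVP. The climb comes out as a barrier of 5.4 kcal/mol at ωB97M-V/def2-TZVP//B3LYP-D3(BJ)/def2-SVP in the gas phase, in electronic energy, above the minimum at the reactant end of the path. The ring closes with a -23.4 kcal/mol reaction energy at ωB97M-V/def2-TZVP//B3LYP-D3(BJ)/def2-SVP in the gas phase, in electronic energy, between the minima at the two ends of the path.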